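`C=[C:5](C)[NH:6]/[CH:8]=[N:9]/C`

C5-N9 to make, N6-C5 to break: where do you find those two bonds in `C=[C:5](C)[NH:6]/[CH:8]=[N:9]/C>>[H]/[N:6]=[CH:8]/[N:9](C)[C:5](=C)C`? Sorted by what happens to the bonds, this step stands with steps that start from one molecule, from two public data sets, recomputed alike, in which likewise a carbon-nitrogen bond forms, a carbon-nitrogen bond breaks, a carbon-nitrogen single bond becomes a double bond and a carbon-nitrogen double bond becomes a single bond. The sorting looks at the changing bonds and at which of them share an atom, at nothing beyond in the molecule; the members hold up to 9 non-hydrogen atoms. What is the reactant? An open-chain amidine: C8 carries one hydrogen and stands between two nitrogens, with a single bond to N6 and a double bond to N9. N6 bears one hydrogen and, through C5, the isopropenyl group. You see on C5 a methyl group and a methylene end held by a double bond, and N9 bears a methyl group. What has to happen? The isopropenyl group changes nitrogen, from N6 to N9, with C8 between them as the bridge. N6-C5 breaks and C5-N9 forms in the same step, and N6-C8 rises to a double bond and C8-N9 drops to a single bond. Which atoms take part? At the saddle point the reacting atoms C5, N6, C8 and N9 form a ring of four atoms. And the product? Another open-chain amidine, in which N9 now bears three carbons, the methyl carbon, C8 and C5, and N6 bears one hydrogen on its new double bond to C8.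

On geometries from B3LYP-D3(BJ)/def2-SVP throughout: electronic energies in the gas phase, with barriers from the minimum at the reactant end of the path. 63.4 kcal/mol at M06-2X/def2-TZVP, 61.2 kcal/mol at ωB97M-V/def2-TZVP: this step's barrier moves by -2.2 kcal/mol between the two. For that change the class's median is -1.7 kcal/mol over 83 steps computed alike; eight of ten lie between -2.7 kcal/mol and -1.2 kcal/mol; this step lies inside that span. Take the barrier at M06-2X/def2-TZVP of a next step computed alike and add the median of its class; the barrier at ωB97M-V/def2-TZVP should lie within 1.0 kcal/mol of that: of the steps counted, eight of ten or more bear that out. With nothing added this step's barriers at M06-2X/def2-TZVP and at ωB97M-V/def2-TZVP lie 2.2 kcal/mol apart; with the median added the sum reads 61.7 kcal/mol and misses by 0.5 kcal/mol: within the allowance. This step belongs to the 83 steps counted.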